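What barrier and what lengths of the two changing bonds at the transition state belong to the step `CS(=O)(=O)c1ccc(-c2c(Cl)n[c:7]([Cl:3])n2-c2ccc(F)cc2F)cc1.c1cc[c:8]([O-:6])cc1>>CS(=O)(=O)c1ccc(-c2c(Cl)n[c:7]([O:6][c:8]3ccccc3)n2-c2ccc(F)cc2F)cc1.[Cl-:3]`?

The forecaster reasoned that C7 would be the most electrophilic position on the ring because it lies between an imine-type nitrogen and a nitrogen bearing the difluorophenyl group. The forecaster reasoned that the second ring chlorine and the aryl group with the sulfonyl substituent would withdraw charge as well.

As drawn, C7 carries Cl3 and sits in a five-membered ring between two nitrogens. O6 of the phenoxide carries the negative charge. C7-O6 forms and C7-Cl3 breaks. As drawn, the step is an attack of an anionic nucleophile on an aromatic carbon that bears a halogen.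

The forecaster reasoned that the five-membered ring would accept an added negative charge poorly, and it expected a single saddle point with no real addition intermediate. The forecaster expected the oxygen to be substantially bonded to C7 at that saddle point, and it expected C7-O6 to stay above a normal single bond. The forecaster judged chloride a good leaving group, and it expected C7-Cl3 to be clearly stretched.

For the barrier, the forecaster assumed strong binding between the two partners before attack, and it reasoned that part of this binding would have to be given up. The forecaster thought phenoxide a fairly weak nucleophile with a delocalised charge, and it argued that this should raise the barrier. The forecaster argued that the withdrawing groups of the substrate and the good leaving group should lower it. The forecaster concluded that these opposing factors would fix one value for the barrier.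

Now the calculation. Geometries and energies were computed with OrbMol v2, a neural network potential. The zero is the complex of the two partners, the scale gas-phase electronic energy, where nothing else is named.

For the overall step the calculation has a -34.0 kcal/mol reaction energy, between the minima at the two ends of the path, where the products lie together as one complex. How high is the climb? The step has a barrier of 9.6 kcal/mol, and the blind forecast of 17.0 kcal/mol for the barrier proved 7.4 kcal/mol too high. Only one starting conformer was followed.

Next come the lengths. For the carbon-oxygen bond, the saddle point has C7-O6 measuring 1.86 Å at the transition state, and the forecast of 1.90 Å for C7-O6 proved 0.04 Å too long. The product has C7-O6 measuring 1.34 Å at the product end of the path.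

Charges and Wiberg bond orders are those of GFN2-xTB. The saddle point carries a bond order of 0.44 for C7-O6 at the transition state, beside a bond order of 1.20 for C8-O6. On the carbon-chlorine side it carries a bond order of 0.93 for C7-Cl3.

In the reactant the optimised structure has C7-Cl3 measuring 1.70 Å at the reactant end of the path. The saddle point has C7-Cl3 measuring 1.76 Å at the transition state, and the forecast of 2.25 Å for C7-Cl3 proved 0.49 Å too long. The potential was trained to reproduce ωB97M-V/def2-TZVPD results. The numbers include one correction fitted to DFT on like steps: the energy of the saddle point was lowered by three tenths of a kcal/mol.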